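`CO[C:9]1=[N:5][C@H:4](c2ccc(C)cc2)[CH2:1]1`

C1-C4 breaks, and it is the one bond lost outright in this step; no pair of atoms that is unbonded in the reactant becomes bonded in the product. The other three changes lie along the remaining ring bonds: C1-C9 rises to a double bond, N5-C4 rises to a double bond, and C9-N5 drops to a single bond. Written with its labels, the step is `CO[C:9]1=[N:5][C@H:4](c2ccc(C)cc2)[CH2:1]1>>CO[C:9](/[N:5]=[CH:4]\c1ccc(C)cc1)=[CH2:1]`.

The reactant, `CO[C:9]1=[N:5][C@H:4](c2ccc(C)cc2)[CH2:1]1`, is a four-membered ring of three carbons and one nitrogen. Going round that ring, the atoms are C1, C4, N5 and C9, and the drawn double bond lies between N5 and C9. C9 carries a methoxy group, attached through its oxygen, and has no hydrogen. C4 carries one hydrogen and a para-methylphenyl group, and it is the sole stereocentre of the molecule. C1 is a methylene carbon with no substituent, joined to C4 on one side and to C9 on the other. The methyl groups of the methoxy and of the aryl ring stand outside the set of atoms whose bonds change.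

In the product, `[CH2:1]=[C:9](/[N:5]=[CH:4]\c1ccc(C)cc1)OC`, the ring is gone and the four former ring atoms run as an open chain in the sequence C1, C9, N5, C4, with C1 as its terminal methylene. The methoxy group stays on C9, now the carbon between C1 and N5. The para-methylphenyl group stays on C4, along with its hydrogen, at the other end of the chain. C4 is a stereocentre no longer; the stereochemistry of the product lies in the double bond between N5 and C4, drawn with C9 and the aryl ring on the same side. Reactant and product are isomers, and one molecule becomes one molecule.

This reaction's class has a card, which rests on 35 reactions of our own computing; each is, as drawn, a four-electron ring opening of a 1-azetine, and has a path that joins its two ends; all of them are computed here along the path that forms the new stereogenic double bond in the (Z) form, start from a 2-methoxy-1-azetine with a group at position 4, a 2-phenyl-1-azetine with a group at position 4, a 4-methyl-1-azetine with a group at position 2 or a 1-azetine with a group at position 3, and have 11 to 15 non-hydrogen atoms in all. At ωB97M-V/def2-TZVP//B3LYP-D3(BJ)/def2-SVP in the gas phase, all energies are electronic; a barrier counts from the minimum at the reactant end of the path. From 37.4 kcal/mol to 43.8 kcal/mol run the middle eight tenths of the card's barriers; the median of all is 41.9 kcal/mol. How far such an estimate carries, the members show: left out in turn and given the median of the others, they are missed by 1.8 kcal/mol on the mean; for 69% of them the estimate lies within two kcal/mol. Made without this reaction, the estimate is 41.8 kcal/mol. Its calculated barrier is 42.1 kcal/mol. This barrier lies inside the span in which eight of ten of the card's barriers lie. The estimate is 0.3 kcal/mol too low; this miss is smaller than the card's mean error, 1.8 kcal/mol. At the saddle point, for C1-C4 the card's middle eight tenths run from 2.15 Å to 2.23 Å, the card's estimate is 2.16 Å, the calculated length 2.23 Å. The saddle point is central, judged by how far the bond changes have come.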